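`c1ccc([C:3]#[N+:1][S-:5])cc1.C[C:2]#[C:8]C(F)(F)F`

A phenyl ring sits on C3, a methyl group on C2 and a trifluoromethyl group on C8 in the reaction `c1ccc([C:3]#[N+:1][S-:5])cc1.C[C:2]#[C:8]C(F)(F)F>>C[c:2]1[c:3](-c2ccccc2)[n:1][s:5][c:8]1C(F)(F)F`. As drawn, from left to right, this step is a 1,3-dipolar cycloaddition of a nitrile sulfide to an alkyne.

What is each molecule? The nitrile sulfide `[S-:5][N+:1]#[C:3]c1ccccc1` is benzonitrile sulfide. A chain of three atoms runs in it from C3 through N1 to S5. C3-N1 is drawn as a triple bond, N1 carries a positive formal charge, and S5, bonded to nitrogen alone, carries a negative formal charge. The alkyne `C[C:2]#[C:8]C(F)(F)F` is unsymmetrical, and its triple bond is C2-C8, with one substituent on each carbon.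

Which bonds form? Two bonds form, C3-C2 and S5-C8, and each of them uses one end of the chain and one end of the alkyne. The two ends of the alkyne are unlike, and the drawing shows one of the two possible orientations: the methyl-bearing end meets the carbon end of the chain, and the trifluoromethyl-bearing end meets the sulfur end.

What becomes of the two triple bonds? C3-N1 and C2-C8 are both triple bonds on the left of the drawing and ring bonds on the right.

What is the product? The molecule `Cc1c(-c2ccccc2)nsc1C(F)(F)F` is an isothiazole, a ring of five members with nitrogen and sulfur as neighbours. Three of its members come from the chain and two from the alkyne. It is drawn with no formal charge, and every ring carbon carries a substituent.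

Every barrier is taken from the separated molecules; no structure was relaxed in a solvent model: each such model acts on the gas-phase geometries as they are; all barriers rest on electronic energies from B3LYP-D3(BJ)/def2-SVP.

This step's barrier stands at 7.8 kcal/mol in the gas phase and at 8.8 kcal/mol in a conductor-like polarizable continuum model of toluene, a shift of +1.0 kcal/mol with the change of medium.

Looking at all 413 counted steps of this class, the shift of the barrier has +1.3 kcal/mol as its median and +1.0 kcal/mol to +2.0 kcal/mol as the span of eight in ten; this step belongs to those counted and lies at the lower edge of that span.

With a further step of the class in view, its barrier in the gas phase plus 1.3 kcal/mol stands for the one in the conductor-like model of toluene, the margin being 0.7 kcal/mol, the span's greatest distance from the median; such a margin leaves the continuum model's own error aside; the margin of this class is larger than half of its median shift (0.7 kcal/mol against 1.3 kcal/mol): in eight of ten counted steps the barrier shifts the same way, by +1.0 kcal/mol at one end and +2.0 kcal/mol at the other.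

Taking this step as the case, 7.8 kcal/mol plus 1.3 kcal/mol is 9.1 kcal/mol, beside 8.8 kcal/mol computed in the conductor-like model of toluene; the gap, 0.3 kcal/mol, lies inside the margin; with nothing added the gap would be 1.0 kcal/mol.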